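`CC(C)(C)[C:5]([CH2:7][O:8][CH:9]=[CH2:2])=[CH2:6]`

A: The step makes one sigma bond, C2-C6, which forms. One sigma bond, O8-C7, breaks.
B: And the bonds between them?
A: As drawn, C9-O8 rises to a double bond and C7-C5 rises to a double bond. C2-C9 drops to a single bond, and C5-C6 drops to a single bond. The reactant is `C=COCC(=C)C(C)(C)C` and the product is `C=C(CCC=O)C(C)(C)C`.
B: What shape does the saddle point take?
A: The reacting atoms form a ring of six atoms, a boat.
B: How high is the barrier, and in which sense of the word?
A: A convention is needed at this point: the level is ωB97M-V/def2-TZVP//B3LYP-D3(BJ)/def2-SVP in the gas phase and the energies are given in electronic energy, unless something else is named; a barrier is counted from the reactant at its lowest located minimum.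
B: Then start with the bare number.
A: The calculation finds a barrier in electronic energy above the reactant at its lowest located minimum at ωB97M-V/def2-TZVP//B3LYP-D3(BJ)/def2-SVP in the gas phase that comes to 38.4 kcal/mol.
B: What does zero-point energy do to it?
A: With that term the step has a barrier in electronic energy with zero-point energy above the reactant at its lowest located minimum at ωB97M-V/def2-TZVP//B3LYP-D3(BJ)/def2-SVP in the gas phase that comes to 36.6 kcal/mol.
B: And the enthalpy?
A: There the result is a barrier in enthalpy above the reactant at its lowest located minimum at ωB97M-V/def2-TZVP//B3LYP-D3(BJ)/def2-SVP in the gas phase that comes to 36.4 kcal/mol.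
B: Now the free energy.
A: The harmonic treatment yields a barrier in free energy (harmonic, 1 atm) above the reactant at its lowest located minimum at ωB97M-V/def2-TZVP//B3LYP-D3(BJ)/def2-SVP in the gas phase that comes to 37.0 kcal/mol.
B: How are the soft vibrations handled?
A: After Grimme, each vibration's entropy is placed between that of a harmonic oscillator and that of a free rotor, closer to the rotor the softer the vibration is, while zero-point energy and enthalpy stay harmonic.
B: What comes of it here?
A: Computed that way, the step shows a barrier in free energy (low modes after Grimme, 1 atm) above the reactant at its lowest located minimum at ωB97M-V/def2-TZVP//B3LYP-D3(BJ)/def2-SVP in the gas phase that comes to 37.0 kcal/mol.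
B: And the other standard state?
A: The answer is a barrier in free energy (low modes after Grimme, 1 M) above the reactant at its lowest located minimum at ωB97M-V/def2-TZVP//B3LYP-D3(BJ)/def2-SVP in the gas phase that comes to 37.0 kcal/mol.
B: Keep the geometries and change the level. What does each give?
A: Side by side, on the geometries optimised at B3LYP-D3(BJ)/def2-SVP, the saddle point's and those of the minima on both sides, the barrier in electronic energy above the reactant at its lowest located minimum in the gas phase comes to 32.2 kcal/mol at B3LYP-D3(BJ)/def2-SVP, 30.6 kcal/mol at B3LYP-D3(BJ)/def2-TZVP, 37.2 kcal/mol at ωB97X-D/6-311+G(d,p), 39.5 kcal/mol at ωB97X-D/def2-SVP and 38.4 kcal/mol at ωB97M-V/def2-TZVP.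
B: And against the geometry's own level?
A: In electronic energy in the gas phase, the change from B3LYP-D3(BJ)/def2-SVP to B3LYP-D3(BJ)/def2-TZVP//B3LYP-D3(BJ)/def2-SVP lowers the barrier, counted from the reactant at its lowest located minimum, by 1.6 kcal/mol.
B: The other two?
A: In electronic energy in the gas phase, the change from B3LYP-D3(BJ)/def2-SVP to ωB97X-D/6-311+G(d,p)//B3LYP-D3(BJ)/def2-SVP raises the barrier, counted from the reactant at its lowest located minimum, by 5.0 kcal/mol. Likewise, in electronic energy in the gas phase, the change from B3LYP-D3(BJ)/def2-SVP to ωB97X-D/def2-SVP//B3LYP-D3(BJ)/def2-SVP raises the barrier, counted from the reactant at its lowest located minimum, by 7.3 kcal/mol.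
B: What do the continuum media do?
A: Going from the gas phase to a conductor-like polarizable continuum model of toluene at B3LYP-D3(BJ)/def2-SVP, in electronic energy, moves the barrier, counted from the reactant at its lowest located minimum, by 0.9 kcal/mol, which counts as about the same.
B: And acetonitrile, in both models?
A: Going from the gas phase to a conductor-like polarizable continuum model of acetonitrile at B3LYP-D3(BJ)/def2-SVP, in electronic energy, lowers the barrier, counted from the reactant at its lowest located minimum, by 1.8 kcal/mol. For the second model, going from the gas phase to the SMD (solvation model based on density) continuum model of acetonitrile at B3LYP-D3(BJ)/def2-SVP, in electronic energy, lowers the barrier, counted from the reactant at its lowest located minimum, by 1.7 kcal/mol.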